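Notes to self on what "the barrier" means for one saddle point. Start from the drawings. The diene is `CO[c:8]1[cH:2][cH:5][cH:1]o1`: a five-membered ring with one oxygen, a methoxy group on C8, and plain hydrogens on C1, C5 and C2. The partner is `C/[CH:7]=[CH:4]/C#N`: C4 carries the cyano group, C7 carries a methyl group. To reach `CO[C@:8]12[CH:2]=[CH:5][C@H:1](O1)[C@H:7](C)[C@H:4]2C#N`, C8-C4 forms and C1-C7 forms. C2-C5 rises to a double bond, while C8-C2, C5-C1 and C4-C7 each go over to single bonds as drawn. At the transition state the reacting atoms form a ring of six atoms, and the shape is endo.

Before any number, the blind estimate. The forecaster reasoned that the ring must give up its cyclic stabilisation, so the climb should exceed that of a carbocyclic diene. It thought that the methoxy and cyano groups would bring the barrier down somewhat, while the methyl group would push it up. For the reaction energy the forecaster argued that two new sigma bonds are paid for with two pi bonds and the ring's stabilisation, and it expected the oxygen-bridged bicycle to keep back some energy as well.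

Convention for what comes next: unless something else is named, an energy here is an electronic energy at ωB97M-V/def2-TZVP on geometries from B3LYP-D3(BJ)/def2-SVP in the gas phase, and a barrier is counted from the separated molecules. The calculation gives a barrier in electronic energy above the separated molecules at ωB97M-V/def2-TZVP//B3LYP-D3(BJ)/def2-SVP in the gas phase that comes to 17.7 kcal/mol. The blind forecast of 19.0 kcal/mol for the barrier in electronic energy above the separated molecules at ωB97M-V/def2-TZVP//B3LYP-D3(BJ)/def2-SVP in the gas phase was 1.3 kcal/mol too high, which counts as a hit. On the energy of the whole step: the blind forecast of -14.0 kcal/mol for the reaction energy in electronic energy between the separate, relaxed molecules of the two sides at ωB97M-V/def2-TZVP//B3LYP-D3(BJ)/def2-SVP in the gas phase was 2.6 kcal/mol too high.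

Now the kind of energy, one rung at a time. With vibrations in their ground state, going from electronic energy to electronic energy with zero-point energy at B3LYP-D3(BJ)/def2-SVP in the gas phase raises the barrier, counted from the separated molecules, by 1.5 kcal/mol. One rung on, going from electronic energy to enthalpy at B3LYP-D3(BJ)/def2-SVP in the gas phase moves the barrier, counted from the separated molecules, by 0.7 kcal/mol, which counts as about the same. Then the free energy: going from electronic energy to free energy (harmonic, 1 atm) at B3LYP-D3(BJ)/def2-SVP in the gas phase raises the barrier, counted from the separated molecules, by 14.7 kcal/mol. With the low modes treated after Grimme, the same saddle point has a barrier in free energy (low modes after Grimme, 1 atm) above the separated molecules at ωB97M-V/def2-TZVP//B3LYP-D3(BJ)/def2-SVP in the gas phase that comes to 32.9 kcal/mol. The standard state of a free energy for dissolved species is a fixed reference concentration of each species in place of a fixed reference pressure of a gas. Quoted that way, I get a barrier in free energy (low modes after Grimme, 1 M) above the separated molecules at ωB97M-V/def2-TZVP//B3LYP-D3(BJ)/def2-SVP in the gas phase that comes to 31.0 kcal/mol.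

Second question: from where is the climb counted? For the same saddle point the computed number is then a barrier in electronic energy above the complex of the two partners at ωB97M-V/def2-TZVP//B3LYP-D3(BJ)/def2-SVP in the gas phase that comes to 24.2 kcal/mol. On the distance between the two zeros, counted from the complex of the two partners the barrier in electronic energy at B3LYP-D3(BJ)/def2-SVP in the gas phase is 8.2 kcal/mol higher than counted from the separated molecules. One caution: in a basis of this size each partner borrows the other's basis functions once the two are close, which lowers the complex and the transition state by a few kcal/mol against the separated molecules (basis-set superposition).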